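`[Pd:4](<-[P:5](C(C)(C)C)(C(C)(C)C)C(C)(C)C)([Br:6])[C@H:2](C(=O)OC)[CH2:3]c1c(O)ccc(Cc2sc(=O)n(-c3ccc(OC)cc3)c2)c1>>[PdH:4]<-1([Br:6])(<-[P:5](C(C)(C)C)(C(C)(C)C)C(C)(C)C)<-[CH:3](=[CH:2]1C(=O)OC)c1cc(Cc2sc(n(c2)-c2ccc(OC)cc2)=O)ccc1O`

As drawn, Pd4-H3 forms, and C3-H3 breaks; C3 joins Pd4 as part of the bound alkene. In kind, the step is a beta-hydride elimination at palladium. In the starting complex Pd4 carries tri-tert-butylphosphine and bromide. Both ligands stay on Pd4 through the step. C2 carries a methyl ester, and C3 carries an aryl ring. That ring bears a hydroxy group and, through a methylene link, a five-membered ring of sulfur, carbon and nitrogen with a methoxyphenyl group on its nitrogen. At the start H3 and C3 are held by Pd4 in an agostic contact that is not drawn. Behind the energies and structures stands OrbMol v2, a neural network potential.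

The forecaster, given the drawing, the type of step and a note on the start, and no number, reasoned that H3 already sat on the metal with C3-H3 stretched, so the step needed little more than a slide of H3 onto Pd4 while C2 and C3 rotated into a side-on hold. It judged the barrier small, since no ligand had to leave and the open site was already filled by the bond that was breaking. It then allowed a little extra cost, because C2 lay opposite P5 and the hydride had to settle in a crowded square-like setting, most comfortably opposite the bromide. It weighed the ester on C2 as strengthening the starting palladium-carbon bond and as weakening the alkene as a donor, with the aryl ring on C3 offsetting part of this through conjugation. It therefore placed the final form somewhat uphill, the lost carbon-hydrogen and alkyl bonds being only partly repaid by the new metal-hydride bond and the side-on hold. An uphill step, it reasoned, implied a late saddle point lying near the final form in energy, with Pd4-H3 almost a full hydride bond, C3-H3 well stretched, and the barrier only a little above the reaction energy.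

OrbMol v2 imitates ωB97M-V/def2-TZVPD, and a small network trained at that level on like steps corrected the electronic energies. At the start C2 stands across Pd4 from P5, at the end the former H3 from Br6, and no rearranged form was calculated. The measure is gas-phase electronic energy, from the starting form. The step has a barrier that comes to 2.4 kcal/mol. A single initial conformer stands behind the barrier. On the barrier the forecaster gave 6.5 kcal/mol, which is 4.1 kcal/mol too high. Counted from the start, the final form is 1.8 kcal/mol lower. For the end minus the start the guess came to 4.5 kcal/mol, 6.3 kcal/mol too high. One barrier of the step, forward or back, lies near the method's error. Zero-point energy is not part of the electronic energies, and a hydrogen moves in this step.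

Two distances follow the migrating hydrogen. C3-H3 passes from 1.22 Å in the starting form to 1.63 Å at the top of the barrier. The guess of 1.50 Å for C3-H3 at the saddle point turned out 0.13 Å too short. Pd4-H3 goes from 1.54 Å at the top of the barrier to 1.50 Å in the final form. The guess of 1.60 Å for Pd4-H3 at the saddle point proved 0.06 Å too long. The remaining contacts at the metal trace the passage from alkyl to alkene. Pd4-C3 moves from 2.29 Å in the starting form to 2.24 Å at the top of the barrier. At the top of the barrier Pd4-C2 measures 2.16 Å; it is 2.05 Å in the starting form and 2.30 Å in the final form. Pd4-P5 measures 2.34 Å at the top of the barrier, against 2.40 Å in the starting form and 2.30 Å in the final form. Pd4-Br6 is 2.52 Å at the top of the barrier, against 2.45 Å in the starting form and 2.58 Å in the final form. In the starting form the angle C2-Pd4-Br6 is 91°, at the top of the barrier 91°, in the final form 88°. The carbon pair that becomes the alkene completes the picture. In the starting form C2-C3 is 1.47 Å, at the top of the barrier 1.41 Å, in the final form 1.37 Å. The bound alkene ends with its two groups on opposite sides of the double bond. The remaining steps of the cycle were not calculated.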